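`C[Si-:5](C)[S@@H+:4]CCc1ccccc1F>>C[SiH:5](C)[S:4]CCc1ccccc1F`

`C[Si-:5](C)[S@@H+:4]CCc1cc(F)cc(F)c1>>C[SiH:5](C)[S:4]CCc1cc(F)cc(F)c1`

Taken from left to right as drawn, each of the two reactions is a shift of a hydrogen from sulfur to silicon in the Lewis adduct of a silylene with a single thiol molecule, the second half of the insertion into the S-H bond, computed in the gas phase.

Both members share one reacting core: the silicon atom Si5, carrying two methyl groups, and the sulfur atom S4, carrying a two-carbon chain that ends in a fluorinated benzene ring. On the left-hand side of each reaction stands a single molecule, the adduct, in which S4 holds the hydrogen H4 and a formal positive charge, and Si5 holds a formal negative charge. On the right-hand side stands a single neutral molecule: the former H4 is on Si5, S4 carries no hydrogen, and neither atom has a formal charge. The right-hand side has the new Si5-H4 bond, and the S4-H4 bond is lost; these are the same two bonds in both members. The one group that differs is the aryl group at the end of the chain. In the 2-fluorophenyl member, the ring has one fluorine atom, on the carbon next to the one that bears the chain. In the 3,5-difluorophenyl member, it has two fluorine atoms, each separated from the chain-bearing carbon by one ring carbon. On both sides of each reaction, two methylene carbons lie between S4 and the ring, so this group stands neither on an atom whose bonds change nor next to one.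

A reaction energy is, for both members, the difference between the reactant and the product, each at its lowest located minimum, left-hand side subtracted from right-hand side; two reaction energies within 1.0 kcal/mol of each other are too close to call; otherwise the more negative one is named as the lower; neither the level nor the medium changes: each number is a reaction energy at B3LYP-D3(BJ)/def2-SVP in the gas phase; neither kind of energy has structures of its own: structures and harmonic frequencies are those of B3LYP-D3(BJ)/def2-SVP; the conditions behind a free energy are an ideal gas at 1 atm for each molecule, and 298.15 K.

The reaction energies in electronic energy are -51.8 kcal/mol (the 2-fluorophenyl member) and -54.7 kcal/mol (the 3,5-difluorophenyl member): the 3,5-difluorophenyl member is lower in reaction energy by 2.9 kcal/mol.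

In free energy the reaction energy of the 2-fluorophenyl member is -50.1 kcal/mol and that of the 3,5-difluorophenyl member -52.0 kcal/mol; the two differ by 1.9 kcal/mol, with the 3,5-difluorophenyl member the lower.

The difference, the 3,5-difluorophenyl member's reaction energy less the 2-fluorophenyl member's, is itself a reaction energy: that of a formal exchange, the 3,5-difluorophenyl member's reaction run forwards and the 2-fluorophenyl member's run backwards.

As the kind of energy changes, the 2-fluorophenyl member's reaction energy shifts by +1.7 kcal/mol, the 3,5-difluorophenyl member's by +2.7 kcal/mol; the difference reads -2.9 kcal/mol in electronic energy and -1.9 kcal/mol in free energy and so changes by 1.0 kcal/mol.

Within the class (123 counted pairs from 117 reactions), a reaction energy shifts by 1.2 kcal/mol in the median, a difference by 0.6 kcal/mol (sizes only); eight in ten differences change by 1.3 kcal/mol at most; for the 60 pairs that can be ranked in electronic energy, the ranking in free energy is the same in 30, reversed in none and too close to call in 30; this pair is one of the pairs counted for the class.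

Looking ahead to the next pair of this class, carry the difference in electronic energy over unchanged; eight times out of ten the difference in free energy lies within 1.3 kcal/mol of that; in 30 of the 60 ranked pairs the lower member stays the same; a difference changes by 0.6 kcal/mol in the median, a reaction energy on its own shifts by 1.2 kcal/mol: at least twice as much; the counts compare one setting with the other and give no verdict on the harmonic treatment.

In this pair the difference changes by 1.0 kcal/mol, within the rule's 1.3 kcal/mol; in electronic energy as in free energy, the lower reaction energy belongs to the 3,5-difluorophenyl member.

How often such an estimate holds was counted on some computed cases of the class; for further cases it may hold less often.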